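What has to happen in `C[C:8]#[N+:1][O-:7].C/[CH:4]=[CH:2]\Cl>>C[C:8]1=[N:1][O:7][C@@H:4](C)[C@H:2]1Cl`, and how high is the barrier?

Start with the bonds. Two bonds must be made, and both join the two partners. C8-C2 forms between the carbon of the nitrile oxide and the alkene carbon that carries the chlorine. O7-C4 forms between the oxygen of the nitrile oxide and the alkene carbon that carries the methyl group. Nothing is broken outright, but two multiple bonds are redrawn: C8-N1 drops to a double bond, and C2-C4 drops to a single bond. N1-O7 is drawn as a single bond on both sides of the arrow. On the left, N1 carries a formal positive charge and O7 a formal negative charge; on the right, both atoms are neutral.

Now walk round the atoms. The first partner is a chain of three heavy atoms, C8, N1 and O7, with a methyl group on C8. The second partner offers two atoms, C2 and C4, with the chlorine on C2 and a methyl group on C4, and those two substituents stand cis across the double bond. In the product, C8 is joined to N1 and C2, O7 is joined to N1 and C4, and C2 is joined to C4, so one ring closes. The chlorine stands on the ring carbon next to C8, and the methyl group of C4 stands on the ring carbon next to O7. C2 and C4 are both stereocentres in the product, each drawn with a defined configuration. C8-C2 and O7-C4 form in the same step, through one saddle point, and there the reacting atoms form a ring of five atoms. The next question is how high that saddle point stands.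

Energies are electronic, at B3LYP-D3(BJ)/def2-SVP; the barrier is counted from the complex of the two partners; each number in a solvent rests on single points at the gas-phase geometries and is set against the gas phase; 0.5 kcal/mol or less counts as about the same. For this step the calculation finds a barrier of 17.8 kcal/mol in the gas phase. In acetonitrile the conductor-like model raises the barrier by 0.4 kcal/mol and SMD raises it by 0.1 kcal/mol: both count as about the same as in the gas phase. In toluene the conductor-like model raises the barrier by 0.2 kcal/mol and SMD raises it by 0.4 kcal/mol: both count as about the same as in the gas phase. In the conductor-like model the barrier comes out about the same in acetonitrile and in toluene: 0.2 kcal/mol apart. By charge is meant the IAO charge. The labelled atoms are C8, N1 and O7 of the nitrile oxide and C2 and C4 of the alkene, the atoms at which C8-C2 forms, O7-C4 forms, C8-N1 drops to a double bond, C2-C4 drops to a single bond and N1-O7 is drawn single on both sides. At the transition state the labelled atoms bear 0.13 e less charge, signs aside, than at the reactant end of the path. In every 100 steps computed alike whose labelled atoms bear over 0.10 e less charge, signs aside, at the transition state, acetonitrile in the conductor-like model lowers the barrier in 31, raises it in 33 and leaves it about the same in 36: this step belongs to the 36 with about the same barrier; in SMD acetonitrile leaves this step's barrier about the same.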